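The bonds to be made in `[F:6][C:5][F:9].CC(=O)[C:7]#[C:1]C(C)(C)C>>CC(=O)[C:7]1=[C:1](C(C)(C)C)[C@:5]1([F:6])[F:9]` are C5-C7 and C5-C1, and the drawing marks none as broken. The step drawn here, read from left to right, is an addition of a singlet carbene to an alkyne (a cyclopropene forms). The carbene partner is difluorocarbene, `[F:6][C:5][F:9]`: one carbon, C5, whose two neighbours are F6 and F9. C5 carries no hydrogen, and its two substituents are identical. The alkyne partner, `CC(=O)[C:7]#[C:1]C(C)(C)C`, is an open chain in which C7 and C1 are joined by a triple bond. Each of these two carbons has two neighbours: the other alkyne carbon and the carbon of one substituent. C7 bears an acetyl group, attached through its carbonyl carbon, which also carries the oxygen and a methyl group. C1 bears a tert-butyl group, attached through a quaternary carbon with three methyl groups. The two ends of the triple bond therefore carry different substituents, and neither end carries hydrogen. Neither partner contains a ring. The acetyl and tert-butyl groups carry no labels, and their bonds are drawn alike on both sides of the arrow. Both new bonds end at C5, so the one carbon of the carbene becomes joined to both alkyne carbons. What is new in `CC(=O)[C:7]1=[C:1](C(C)(C)C)[C:5]1([F:6])[F:9]` is a three-membered ring of C1, C5 and C7, with a double bond between C7 and C1. C5 now has four neighbours, F6, F9, C7 and C1, while C7 and C1 have three neighbours each.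

Barriers from the complex of the two partners, in electronic energy, in the gas phase, on geometries optimised at B3LYP-D3(BJ)/def2-SVP. From the separated molecules this step's barrier at B3LYP-D3(BJ)/def2-SVP reads 0.8 kcal/mol; they first bind to a complex 5.6 kcal/mol below them, and from that complex the barriers here are counted. Keep basis-set superposition in mind: with a double-zeta basis, partners that sit close use each other's basis functions, so the complex and the saddle point both come out a few kcal/mol too low relative to the separated molecules. This step's barrier is 6.4 kcal/mol at B3LYP-D3(BJ)/def2-SVP and 6.7 kcal/mol at B3LYP-D3(BJ)/def2-TZVP: it moves by +0.3 kcal/mol. Of its class 111 steps are computed alike: for them that move has a median of +0.6 kcal/mol, and eight of ten lie between 0.0 kcal/mol and +1.1 kcal/mol: this step lies inside that span. In eight of ten or more of these steps the class's median, added to the barrier at B3LYP-D3(BJ)/def2-SVP, gave the barrier at B3LYP-D3(BJ)/def2-TZVP to within 0.6 kcal/mol: on a next step of the class computed alike allow for that much. This step's own sum, 7.0 kcal/mol, misses its barrier at B3LYP-D3(BJ)/def2-TZVP by 0.3 kcal/mol: within the allowance; without the median added the miss is 0.3 kcal/mol; this step is one of the 111 steps counted.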